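Let us start with the ring on the left of the board, `Clc1c[nH:5][c:2](=[O:9])cn1`. It has six atoms, two of them nitrogen, and a chlorine on one carbon. N5 carries H5, and its neighbour C2 carries O9 as a doubly bonded oxygen. The partner is one molecule of water, `[OH2:3]`, with O3 bearing H3. Here is the whole step as drawn: `Clc1c[nH:5][c:2](=[O:9])cn1.[OH2:3]>>Clc1c[n:5][c:2]([OH:9])cn1.[OH2:3]`. Reading across the arrow, H5-N5 breaks and H5-O3 forms, O3-H3 breaks and O9-H3 forms, so two bonds form and two break. C2-O9 drops to a single bond. The step drawn here, read from left to right, is a tautomerisation by a 1,3-proton shift over one relay molecule.

Now we can ask about the pass between the two ends. What do we mean when we call one number the barrier? From which zero do we count it, and how far does that number move when we change the level of theory or the medium around the molecules?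

We need a convention before any energy goes on the board. Barriers are counted from the separated molecules; unless something else is named they are given in electronic energy, in a conductor-like polarizable continuum model of water, at ωB97M-V/def2-TZVP//B3LYP-D3(BJ)/ma-def2-SVP (with p functions on hydrogen); the geometries were optimised in that medium too. For this saddle point the calculation finds a barrier of 9.6 kcal/mol at ωB97M-V/def2-TZVP//B3LYP-D3(BJ)/ma-def2-SVP (with p functions on hydrogen) in a conductor-like polarizable continuum model of water, in electronic energy, above the separated molecules.

The two partners also form a complex, the minimum at the reactant end of the path, and that minimum is a second place to put the zero. From there, the saddle point has a barrier of 15.0 kcal/mol at ωB97M-V/def2-TZVP//B3LYP-D3(BJ)/ma-def2-SVP (with p functions on hydrogen) in a conductor-like polarizable continuum model of water, in electronic energy, above the complex of the two partners. How far apart do the two zeros lie at the level of the geometries? Counted from the complex of the two partners the barrier in electronic energy at B3LYP-D3(BJ)/ma-def2-SVP (with p functions on hydrogen) in a conductor-like polarizable continuum model of water is 5.5 kcal/mol higher than counted from the separated molecules. One caution: in a basis of this size each partner borrows the other's basis functions once the two are close, which lowers the complex and the transition state by a few kcal/mol against the separated molecules (basis-set superposition).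

Now we return to the separated molecules as our zero and keep the structures fixed, so that the method alone changes. Level after level on the same structures (the saddle point and the minima on both sides, from B3LYP-D3(BJ)/ma-def2-SVP (with p functions on hydrogen)), the barrier in electronic energy above the separated molecules in a conductor-like polarizable continuum model of water reads 8.2 kcal/mol at B3LYP-D3(BJ)/ma-def2-SVP (with p functions on hydrogen), 8.1 kcal/mol at M06-2X/def2-TZVP, 6.7 kcal/mol at PBE0-D3(BJ)/def2-TZVP and 9.6 kcal/mol at ωB97M-V/def2-TZVP.

What does the surrounding medium do to the count? We take three continua one at a time. First, the barrier, counted from the separated molecules, rises by 7.1 kcal/mol on the way from the gas phase into a conductor-like polarizable continuum model of dichloromethane, at B3LYP-D3(BJ)/ma-def2-SVP (with p functions on hydrogen), both on the geometries optimised in a conductor-like polarizable continuum model of water, in electronic energy. Next, the barrier, counted from the separated molecules, rises by 7.9 kcal/mol on the way from the gas phase into a conductor-like polarizable continuum model of acetonitrile, at B3LYP-D3(BJ)/ma-def2-SVP (with p functions on hydrogen), both on the geometries optimised in a conductor-like polarizable continuum model of water, in electronic energy. Then, the barrier, counted from the separated molecules, rises by 8.1 kcal/mol on the way from the gas phase into a conductor-like polarizable continuum model of water, at B3LYP-D3(BJ)/ma-def2-SVP (with p functions on hydrogen), both on the geometries optimised in a conductor-like polarizable continuum model of water, in electronic energy.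

That leaves the product end of the path, where O9 carries the former H3 and N5 has lost its hydrogen. Where does the step lead? The step has a 2.1 kcal/mol reaction energy at B3LYP-D3(BJ)/ma-def2-SVP (with p functions on hydrogen) in a conductor-like polarizable continuum model of water, in electronic energy, between the minima at the two ends of the path. It also has a 0.2 kcal/mol reaction energy at ωB97M-V/def2-TZVP//B3LYP-D3(BJ)/ma-def2-SVP (with p functions on hydrogen) in a conductor-like polarizable continuum model of water, in electronic energy, between the minima at the two ends of the path.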